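Which groups sit on the reacting atoms can be read off the step as drawn: `C[C:9]#[N+:7][C-:8](c1cccc(Cl)c1)[CH:5]=[CH2:4]>>C[C:9]1=[N:7][C:8](c2cccc(Cl)c2)=[CH:5][CH2:4]1`. As drawn, from left to right, this step is a 1,5-electrocyclisation of a C-vinyl nitrile ylide.

The reactant holds its reacting atoms in one unbranched row: C9, N7, C8, C5, C4. At one end of this row stands C9, which bears a methyl group and is joined to N7 by a triple bond. N7 carries the formal positive charge and has two neighbours, C9 and C8, with no substituent of its own. C8 carries the formal negative charge. Besides N7, it bears two carbon groups: a phenyl ring with chlorine at a meta position, and the vinyl group whose inner carbon is C5. C5 holds one hydrogen. C4, at the other end of the row, is a methylene end with two hydrogens. Neither C8 nor C9 holds a hydrogen. The bonds that change as drawn all lie within the row, and those of the methyl group and the aryl ring stay as they are.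

C9 and C4 are the two ends of the row, so joining them closes a ring. C9-C4 forms. C5-C4 drops to a single bond, and C8-C5 rises to a double bond. C9-N7, triple as drawn in the reactant, is double as drawn in the product. The product, `C[C:9]1=[N:7][C:8](c2cccc(Cl)c2)=[CH:5][CH2:4]1`, is a neutral five-membered ring containing N7. In it, C4 is a ring methylene bonded to C9, which keeps the methyl group, and C8 keeps the aryl ring.

Gas phase, electronic energies, barriers from the reactant at its lowest located minimum; the geometries come from B3LYP-D3(BJ)/def2-SVP. The barrier of this step: 11.5 kcal/mol at B3LYP-D3(BJ)/def2-SVP; 8.9 kcal/mol at ωB97M-V/def2-TZVP; the move, -2.6 kcal/mol. Over 39 steps of the class, computed alike, that change has a median of -2.7 kcal/mol; its middle eight tenths run from -3.3 kcal/mol to -2.3 kcal/mol: this step lies inside that span. For a next step of this class computed alike: add the class's median to the barrier at B3LYP-D3(BJ)/def2-SVP and allow for 0.6 kcal/mol: in eight of ten or more of these steps the sum lay that near the barrier at ωB97M-V/def2-TZVP. For this step too the sum came within the allowance: 8.8 kcal/mol, 0.1 kcal/mol from its barrier at ωB97M-V/def2-TZVP; taken as it is, the barrier at B3LYP-D3(BJ)/def2-SVP misses that at ωB97M-V/def2-TZVP by 2.6 kcal/mol; this step is one of the 39 steps counted.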